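`O=C1[C@@H]2[CH2:7][C@@H:1]2[O:2]1`

The bonds change inside a ring of three atoms at the saddle point: C1, C7 and the hydrogen H1 that travels between them. The starting material is `O=C1[C@@H]2[CH2:7][C@@H:1]2[O:2]1`, a lactone ring sharing an edge with a cyclopropane. C1 is the ring carbon that carries both O2 and H1, and C7 is the methylene corner of the cyclopropane. The drawn product is `O=C1[C@H]([CH3:7])[C-:1]=[O+:2]1`. Reading one structure against the other, three things happen in the same step. C1-H1 breaks. C7-H1 forms, which turns the methylene group into a methyl group. C1-C7 breaks, so the small carbon ring opens while the lactone ring stays closed. C1 is left with no hydrogen and is drawn with a negative charge, and its neighbour O2 is drawn with a positive charge. O2-C1 rises to a double bond in the drawing.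

For someone who plans reactions, what is open is simple. How high is the climb to a saddle point where a hydrogen shifts to the neighbouring carbon while the bond between the two carbons is given up? How much energy separates the charge-separated product from the bicyclic lactone? And how much does each answer move when the same geometries are handed to another functional with another basis set?

A convention is needed before any energy is quoted: barriers are counted from the minimum at the reactant end of the path; unless something else is named they are given in electronic energy, in the gas phase, at B3LYP-D3(BJ)/def2-SVP. At the level where the geometries were found, the calculation gives a barrier of 59.0 kcal/mol in electronic energy above the minimum at the reactant end of the path at B3LYP-D3(BJ)/def2-SVP in the gas phase. For the product side it gives a reaction energy of 33.9 kcal/mol in electronic energy between the minima at the two ends of the path at B3LYP-D3(BJ)/def2-SVP in the gas phase.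

Now the second functional in turn. Here the calculation gives a barrier of 59.5 kcal/mol in electronic energy above the minimum at the reactant end of the path at M06-2X/def2-TZVP//B3LYP-D3(BJ)/def2-SVP in the gas phase. Set against the geometry's own level, going from B3LYP-D3(BJ)/def2-SVP to M06-2X/def2-TZVP//B3LYP-D3(BJ)/def2-SVP, in electronic energy in the gas phase, moves the barrier, counted from the minimum at the reactant end of the path, by 0.5 kcal/mol, which counts as about the same. For the two ends of the path the calculation gives a reaction energy of 36.7 kcal/mol in electronic energy between the minima at the two ends of the path at M06-2X/def2-TZVP//B3LYP-D3(BJ)/def2-SVP in the gas phase.

Then the third functional, starting with the two ends of the path, for which the calculation gives a reaction energy of 32.4 kcal/mol in electronic energy between the minima at the two ends of the path at ωB97M-V/def2-TZVP//B3LYP-D3(BJ)/def2-SVP in the gas phase. For the climb it gives a barrier of 57.3 kcal/mol in electronic energy above the minimum at the reactant end of the path at ωB97M-V/def2-TZVP//B3LYP-D3(BJ)/def2-SVP in the gas phase. Set against the geometry's own level, going from B3LYP-D3(BJ)/def2-SVP to ωB97M-V/def2-TZVP//B3LYP-D3(BJ)/def2-SVP, in electronic energy in the gas phase, lowers the barrier, counted from the minimum at the reactant end of the path, by 1.7 kcal/mol.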